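Look at the drawing before anything else, and you will see most of the case: `CO[C:9](=[CH2:6])[C:4](OC)=[CH2:2].FC[CH:5]=[O:7]>>CO[C:9]1=[C:4](OC)[CH2:2][O:7][C@@H:5](CF)[CH2:6]1`. Two methoxy groups sit on C9 and C4, and C6 and C2 are the bare methylene ends. Two bonds must form, C6-C5 and C2-O7, closing a six-membered ring.

What do we change? You keep the partner `C=C(OC)C(=C)OC` and vary the aldehyde. In the fluoro member, `[O:7]=[CH:5]CF`, one fluorine stands on the carbon attached to C5, right next to a reacting atom. In the difluoromethyl member, `[O:7]=[CH:5]CC(F)F`, C5 carries a methylene group and the two fluorines sit one carbon further off.

The forecaster reasoned that the barrier would depend mainly on how electron-poor the carbonyl group was. The forecaster judged that one fluorine beside C5 should pull on that carbon harder than two fluorines one carbon further away. The forecaster thought the small fluoromethyl group would also find room more easily than the longer chain. The forecaster concluded that the fluoro member would have the lower barrier, and it guessed how large the gap would be.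

The setting, unless another is named: electronic energy, ωB97M-V/def2-TZVP//B3LYP-D3(BJ)/def2-SVP, the gas phase, with a barrier measured from the separated molecules. How high are the two barriers? The blind forecast that the fluoro member would have the lower barrier holds: the barrier in electronic energy above the separated molecules at ωB97M-V/def2-TZVP//B3LYP-D3(BJ)/def2-SVP in the gas phase for the difluoromethyl member, 26.4 kcal/mol, is higher than that for the fluoro member, 24.1 kcal/mol. What separates them? The barrier in electronic energy above the separated molecules at ωB97M-V/def2-TZVP//B3LYP-D3(BJ)/def2-SVP in the gas phase of the fluoro member lies 2.3 kcal/mol below that of the difluoromethyl member. And the size of that gap? The blind forecast of 2.0 kcal/mol for the gap by which the fluoro member would lie below the other, both barriers taken in electronic energy above the separated molecules at ωB97M-V/def2-TZVP//B3LYP-D3(BJ)/def2-SVP in the gas phase, came out 0.3 kcal/mol too small, which counts as a hit.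

Now open up the transition states. In each member the reacting atoms form a ring of six atoms, in an endo arrangement. Which bond do you ask about first? Take C6-C5, which ends on the atom next to the change, and set C2-O7 beside it. The bond orders are of Wiberg's kind, in the IAO basis, at B3LYP-D3(BJ)/def2-SVP. C6-C5 is further along than C2-O7 at the transition state of the fluoro member, and at the transition state of the difluoromethyl member, C6-C5 is further along than C2-O7.

Where on the path do these saddle points stand? The transition state is central in both members. What about the distances and the evenness of the two new bonds? The two members are about the same in the C6-C5 distance, the C2-O7 distance, the mean share of their change in bond order that the two forming bonds have made and the synchronicity, all at the transition state.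

Where does the step end? The reaction energy in electronic energy between the separate, relaxed molecules of the two sides at ωB97M-V/def2-TZVP//B3LYP-D3(BJ)/def2-SVP in the gas phase for the difluoromethyl member, -22.0 kcal/mol, and that for the fluoro member, -21.8 kcal/mol, are about the same.

And what do you see at the level of the geometries? The barrier in electronic energy above the separated molecules at B3LYP-D3(BJ)/def2-SVP in the gas phase for the fluoro member, 16.8 kcal/mol, is lower than that for the difluoromethyl member, 20.8 kcal/mol.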